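What the forecaster could see: the two structures, the bonds that change, the level, the medium and the question asked. What it could not see: any number from the calculation. Keep that split in mind when rereading these notes.

The step as drawn: `FC(F)[CH2:4][OH:5].Fc1cccc([CH:7]=[O:3])c1>>FC(F)[CH:4]=[O:5].Fc1cccc([CH2:7][OH:3])c1`.

As drawn, from left to right, this step is an uncatalysed transfer of two hydrogens from an alcohol to a carbonyl group.

Partner A is `[OH:5][CH2:4]C(F)F`, which bears H4, C4, O5 and H5, and partner B is `[O:3]=[CH:7]c1cccc(F)c1`, which bears O3 and C7.

Read the drawing atom by atom. C4 carries the difluoromethyl group, H4 and the hydroxyl oxygen O5, and O5 carries H5. C7 is the carbonyl carbon on the fluorinated benzene ring, and O3 is its oxygen. H4 leaves C4 and ends on C7, while H5 leaves O5 and ends on O3. Two bonds form, H4-C7 and H5-O3, and two break, H4-C4 and O5-H5. C4-O5 rises to a double bond and C7-O3 drops to a single bond.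

Now the blind reasoning, all of it from those drawings. The forecaster reasoned that H4 would move as a hydride and H5 as a proton. It argued that both would have to travel at once through one cyclic arrangement. The forecaster thought that a transfer with no metal or acid to polarize the carbonyl would need a great deal of reorganisation. It reasoned that the difluoromethyl group would make C4 a poor hydride donor. It also thought that the ring on C7 would lose its conjugation with the carbonyl on reduction. The forecaster concluded that the forward direction should cost energy. It judged that the cyclic, symmetric character of the transfer would keep the transition state near the midpoint, and it settled on central. For the lengths, the forecaster pictured the hydride roughly midway between C4 and C7, with H4-C4 stretched to match. It argued that the proton move between the two oxygens would be softer, with O5-H5 only moderately stretched. From all this the forecaster guessed a height for the barrier above the complex of the two partners.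

Now the computed side, beginning with the geometry. The optimised structures have H4-C4 measuring 1.11 Å at the reactant end of the path and H4-C4 measuring 1.32 Å at the transition state. The forecast of 1.40 Å for H4-C4 is 0.08 Å longer than the calculated value and counts as a hit. On the oxygen side, the path has O5-H5 measuring 0.98 Å at the reactant end of the path and O5-H5 measuring 1.28 Å at the transition state. The forecast of 1.15 Å for O5-H5 is 0.13 Å shorter than the calculated value. The two incoming contacts at the saddle point are H4-C7 measuring 1.36 Å and H5-O3 measuring 1.12 Å. Those two bonds finish as H4-C7 measuring 1.11 Å at the product end of the path and H5-O3 measuring 0.97 Å.

Lengths come in ångström, and the next question needs a different yardstick. Bond orders are Wiberg bond orders in the IAO basis and charges are IAO charges, at B3LYP-D3(BJ)/def2-SVP. The saddle point has H4-C4 with a bond order of 0.47 at the transition state and O5-H5 with a bond order of 0.35. For the two carbon-oxygen bonds it has C4-O5 with a bond order of 1.36 and C7-O3 with a bond order of 1.27.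

Follow each hydrogen in turn. For the one moving between carbons, H4-C4 has covered 50% of the way to its product bond order, and H4-C7 has covered 48% of the way to its product bond order. At the transition state, H4-C4 and H4-C7 are about equally far along. For the one moving between oxygens, O5-H5 has covered 60% of the way to its product bond order at the transition state, and H5-O3 has covered 60% of the way to its product bond order. H5-O3 and O5-H5 are about equally far along at the transition state. The four forming and breaking bonds have made 54% of their change in bond order on average at the transition state. The blind forecast that the transition state would be central holds: the saddle point is central. Along the path the bonds change in one stage, and along the path H5-O3 and H4-C7 change together.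

Next, where the electrons go between the molecules. Partner A has given up 0.17 e of charge at the transition state, and partner B has taken up 0.17 e of charge at the transition state. The carbon receiving H4 goes from 0.26 e on C7 at the reactant end of the path to 0.14 e on C7 at the transition state.

Energies come in from here on. What follows is electronic energy at ωB97M-V/def2-TZVP on geometries from B3LYP-D3(BJ)/def2-SVP in the gas phase, with each barrier counted from the complex of the two partners, wherever nothing else is named. Start with the frontier orbitals of the two partners. The gap from the HOMO of partner B to the LUMO of partner A at B3LYP-D3(BJ)/def2-SVP, 8.2 eV, is larger than the gap from the HOMO of partner A to the LUMO of partner B at B3LYP-D3(BJ)/def2-SVP, 5.8 eV.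

Then the price of reaching the saddle point, split by partner. The electronic distortion energy of partner B at B3LYP-D3(BJ)/def2-SVP in the gas phase, 14.4 kcal/mol, is smaller than that of partner A, 61.8 kcal/mol. The 61.8 kcal/mol of electronic energy to distort partner A, the 14.4 kcal/mol of electronic energy to distort partner B and the electronic interaction energy of -50.7 kcal/mol between them add up to the barrier of 25.5 kcal/mol in electronic energy above the separated molecules at B3LYP-D3(BJ)/def2-SVP in the gas phase.

That leaves the height of the step itself. Measured from the complex, the calculation arrives at a barrier of 40.0 kcal/mol above the complex of the two partners, in electronic energy at ωB97M-V/def2-TZVP//B3LYP-D3(BJ)/def2-SVP in the gas phase. The blind forecast of 38.0 kcal/mol for the barrier in electronic energy above the complex of the two partners at ωB97M-V/def2-TZVP//B3LYP-D3(BJ)/def2-SVP in the gas phase lies 2.0 kcal/mol under the calculated value and counts as a hit.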